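Which bonds have to be made and broken in `CC(C)O[C:8](=[O:10])[CH:7]=[C:5]=[O:3].CC(C)[CH:1]=[O:6]>>CC(C)O[C:8]1=[CH:7][C:5](=[O:3])[O:6][C@H:1](C(C)C)[O:10]1`?

As drawn, from left to right, this step is a [4+2] cycloaddition of an alpha-oxoketene with a carbonyl compound to a 1,3-dioxin-4-one.

Two bonds form: O10-C1 and C5-O6. No bond breaks as drawn, and the remaining changes are changes of bond order.

What does each molecule bring to these bonds? The first molecule is an isopropyl ester that carries a ketene unit. Its chain has three carbons: C8 bears the isopropoxy group and the carbonyl oxygen O10, C7 bears one hydrogen, and C5 is the ketene carbon, doubly bonded to both C7 and O3. The second molecule is an aldehyde: C1 bears one hydrogen, an isopropyl group and the doubly bonded oxygen O6.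

Which atoms meet? The ester carbonyl oxygen O10 binds the aldehyde carbon C1, and the aldehyde oxygen O6 binds the ketene carbon C5. Each molecule thus gives one carbon and one oxygen to the new bonds.

What becomes of the bonds between these atoms? C1-O6 drops to a single bond, as do O10-C8 and C7-C5. C8-C7 rises to a double bond. C5 is drawn with a double bond to O3 on both sides of the arrow.

What is new in the product? A six-membered ring runs through C1, O6, C5, C7, C8 and O10. C1 is now a stereocentre that bears its hydrogen, its isopropyl group and two ring oxygens. C8 bears the isopropoxy group beside O10, and C5 is a carbonyl carbon joined to O6.

Gas phase, electronic energies, barriers from the complex of the two partners; the geometries come from B3LYP-D3(BJ)/def2-SVP. At B3LYP-D3(BJ)/def2-SVP the saddle point lies 2.2 kcal/mol below the separated molecules and above the complex to which they first bind, 7.5 kcal/mol below them: the barriers here count from that complex. The depth of the complex is no sharp number here: in a double-zeta basis close partners borrow each other's basis functions, and that lowers both the complex and the transition state by a few kcal/mol against the separated molecules.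

This step's barrier is 5.3 kcal/mol at B3LYP-D3(BJ)/def2-SVP and 7.5 kcal/mol at B3LYP-D3(BJ)/def2-TZVP: it moves by +2.2 kcal/mol. Of its class 248 steps are computed alike: for them that move has a median of +1.7 kcal/mol, and eight of ten lie between +0.8 kcal/mol and +2.4 kcal/mol: this step lies inside that span. What to allow for on a next step of this class computed alike: 0.9 kcal/mol around the barrier at B3LYP-D3(BJ)/def2-SVP with the class's median added, as in eight of ten or more of these steps. On this step itself 5.3 kcal/mol with the median added gives 7.0 kcal/mol, 0.5 kcal/mol from the 7.5 kcal/mol at B3LYP-D3(BJ)/def2-TZVP: within that allowance; with nothing added the two barriers lie 2.2 kcal/mol apart; this step is one of the 248 steps counted.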